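`COC(=O)C[C:10](=[O:9])[CH:5]=[C:4]=[O:2].[CH2:1]=[O:8]>>COC(=O)C[C:10]1=[CH:5][C:4](=[O:2])[O:8][CH2:1][O:9]1`

`FC(F)(F)[C:10]([CH:5]=[C:4]=[O:2])=[O:9].[CH2:1]=[O:8]>>FC(F)(F)[C:10]1=[CH:5][C:4](=[O:2])[O:8][CH2:1][O:9]1`

The pair shown is made of two reactions of a single class: each time, from left to right as drawn, a [4+2] cycloaddition of an alpha-oxoketene with a carbonyl compound to a 1,3-dioxin-4-one.

Both reactions use the same small partner, formaldehyde, with its double bond C1-O8. Both also use the same alpha-oxoketene backbone: O9 is double-bonded to C10, C10 is singly bonded to C5, C5 carries one hydrogen and is double-bonded to C4, and C4 is double-bonded to O2. On the left-hand side of each reaction these are two separate molecules. On the right-hand side there is one molecule, a six-membered ring of C10, C5, C4, O8, C1 and O9. Two bonds are new there: O9-C1 forms and C4-O8 forms. No bond is drawn as broken. C10-C5 rises to a double bond. O9-C10 drops to a single bond, C5-C4 drops to a single bond and C1-O8 drops to a single bond.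

The one group that is changed stands on C10. In the (methoxycarbonyl)methyl member it is a methylene carbon carrying a methyl ester; in the trifluoromethyl member it is a carbon carrying three fluorines. On the left-hand side C10 is the ketone carbon; on the right-hand side it is the ring carbon joined to O9 and C5. Either way, the group sits directly on an atom whose bonds change, and none of the group's own bonds changes.

Only the medium changes; the reaction energies stay electronic and at B3LYP-D3(BJ)/def2-SVP; for both members the reaction energy is taken between the separate, relaxed molecules of the two sides, right-hand side less left-hand side; structures are not part of the comparison: reactants and products are the gas-phase ones in both media; two reaction energies within 1.0 kcal/mol of each other are too close to call; otherwise the more negative one is named as the lower.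

The (methoxycarbonyl)methyl member's reaction energy in the gas phase amounts to -35.4 kcal/mol, the trifluoromethyl member's to -35.2 kcal/mol; the two differ by 0.2 kcal/mol: too close to call.

In a conductor-like polarizable continuum model of acetonitrile, -35.7 kcal/mol is computed as the reaction energy of the (methoxycarbonyl)methyl member, -34.0 kcal/mol as that of the trifluoromethyl member, so that the (methoxycarbonyl)methyl member lies 1.7 kcal/mol lower.

The difference, the trifluoromethyl member's reaction energy less the (methoxycarbonyl)methyl member's, is what a formal exchange would cost or give: the trifluoromethyl member's reaction forwards together with the (methoxycarbonyl)methyl member's backwards.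

Putting the conductor-like model of acetonitrile in place of the gas phase shifts the (methoxycarbonyl)methyl member's reaction energy by -0.3 kcal/mol and the trifluoromethyl member's by +1.2 kcal/mol; the difference reads +0.2 kcal/mol in the gas phase and +1.7 kcal/mol in the conductor-like model of acetonitrile and so changes by 1.5 kcal/mol.

The count for this class covers 824 pairs built from 468 reactions: signs aside, the median is 1.7 kcal/mol for a reaction energy's shift and 0.5 kcal/mol for a difference's change, and 1.1 kcal/mol bounds the change in eight pairs out of ten; for the 551 pairs that can be ranked in the gas phase, the ranking in the conductor-like model of acetonitrile is the same in 502, reversed in 1 and too close to call in 48; the pairs counted for the class include this pair.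

On a further pair from this class, the difference in the gas phase serves as the estimate in the conductor-like model of acetonitrile, to within 1.1 kcal/mol eight times out of ten; in 502 of the 551 ranked pairs the lower member stays the same; for a single reaction energy the median shift is 1.7 kcal/mol: at least twice a difference's 0.5 kcal/mol; whether the continuum model is right in itself, these counts do not say.

This pair: a change of 1.5 kcal/mol in the difference, outside the 1.1 kcal/mol that covers eight pairs in ten; and a ranking is possible in the conductor-like model of acetonitrile (the (methoxycarbonyl)methyl member lower) but not in the gas phase.

How often such an estimate holds was counted on some computed cases of the class; for further cases it may hold less often.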